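`CNC(=O)[C@H:1](C)/[CH:9]=[CH:7]\[CH:3]=[CH2:5]`

Let us begin at the board with C1, the carbon that matters most to us in `CNC(=O)[C@H:1](C)/[CH:9]=[CH:7]\[CH:3]=[CH2:5]`. It carries four things: a methyl group, a methylamide group, the hydrogen H1 and the carbon C9. From C9 we follow a chain of carbons, C9, C7, C3 and C5, with double bonds drawn between C9 and C7 and between C3 and C5. C5 is a methylene end. Our reactant, `C=C/C=C\[C@@H](C)C(=O)NC`, is therefore a stereocentre joined to a diene, and we see an amide carbonyl on that same stereocentre.

Now we ask what has to change. H1 moves from C1 to C5, along a chain of five carbons. H1-C1 breaks and H1-C5 forms. C1-C9 rises to a double bond, and C7-C3 rises to a double bond. C9-C7 drops to a single bond, and C3-C5 drops to a single bond. C5 ends up in a methyl group, and C1 stops being a stereocentre.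

Here we reach the fork. Both paths make and break the same bonds, and they go by the names of their products. The EZ-alkenes path is `CNC(=O)[C@H:1](C)/[CH:9]=[CH:7]\[CH:3]=[CH2:5]>>CNC(=O)/[C:1](C)=[CH:9]/[CH:7]=[CH:3]\[CH3:5]`, and it leads to `[CH3:5]/[CH:3]=[CH:7]\[CH:9]=[C:1](/C)C(=O)NC`, with the amide group trans to C7 and the methyl group cis to C7. The ZZ-alkenes path is `CNC(=O)[C@H:1](C)/[CH:9]=[CH:7]\[CH:3]=[CH2:5]>>CNC(=O)/[C:1](C)=[CH:9]\[CH:7]=[CH:3]/[CH3:5]`, and it leads to `[CH3:5]/[CH:3]=[CH:7]\[CH:9]=[C:1](\C)C(=O)NC`, with the amide group cis to C7 and the methyl group trans to C7.

What would one expect from these drawings alone? The forecaster reasoned, mistakenly, that the group bound for the place cis to C7 would be pushed toward the hydrogen on C7; that hydrogen lies trans to C1 and points away from the group during the shift. On the forecaster's premise, that contact should grow as C1 flattens. The group bound for the trans place would point outward and would meet next to nothing. The forecaster assumed that the amide group would count as the larger of the two. The forecaster argued that the amide group would want to lie coplanar with the new conjugated chain, and that the cis place would force a choice between contact with C7 and a twist out of conjugation. The forecaster judged that either would cost energy, and that the methyl group would bear the cis place more cheaply. The forecaster expected that the EZ-alkenes path would have the lower barrier, and it guessed a definite size for the gap.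

Unless something else is named, an energy here is an electronic energy at ωB97M-V/def2-TZVP on geometries from B3LYP-D3(BJ)/def2-SVP in the gas phase, and a barrier is counted from the reactant at its lowest located minimum. The blind forecast that the EZ-alkenes path would have the lower barrier does not hold: the barrier in electronic energy above the reactant at its lowest located minimum at ωB97M-V/def2-TZVP//B3LYP-D3(BJ)/def2-SVP in the gas phase on the ZZ-alkenes path, 37.4 kcal/mol, is lower than that on the EZ-alkenes path, 38.6 kcal/mol. As for the size, the blind forecast of 2.5 kcal/mol for the gap by which the EZ-alkenes path would lie below the other, both barriers taken in electronic energy above the reactant at its lowest located minimum at ωB97M-V/def2-TZVP//B3LYP-D3(BJ)/def2-SVP in the gas phase, came out 3.7 kcal/mol too large.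

Let us walk each path to its saddle point, and in both the amide carbonyl lies s-trans to the forming C1-C9 double bond. The bond orders are of Wiberg's kind, in the IAO basis, at B3LYP-D3(BJ)/def2-SVP. We watch H1 in flight on the EZ-alkenes path, where H1-C5 at the EZ-alkenes transition state, 1.43 Å, and H1-C1, 1.43 Å, are about the same. In the same spirit, at the EZ-alkenes transition state, H1-C1 and H1-C5 are about equally far along. Over on the ZZ-alkenes path, H1-C5 at the ZZ-alkenes transition state, 1.43 Å, and H1-C1, 1.45 Å, are about the same. Here too, at the ZZ-alkenes transition state, H1-C1 and H1-C5 are about equally far along. The transition state is central in both paths.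

With both saddle points on the board, we set the two barriers side by side, and the barrier in electronic energy above the reactant at its lowest located minimum at ωB97M-V/def2-TZVP//B3LYP-D3(BJ)/def2-SVP in the gas phase of the EZ-alkenes path lies 1.2 kcal/mol above that of the ZZ-alkenes path. The ZZ-alkenes path is favoured over the EZ-alkenes path, of the paths computed.

What do we see when we lay the two transition states over each other? The two paths are about the same in the H1-C5 distance, the H1-C1 distance, the mean share of their change in bond order that the two forming and breaking bonds have made and the synchronicity, all at the transition state.

For the step as a whole, we turn to the two sides of each path, and the reaction energy in electronic energy between the separate, relaxed molecules of the two sides at ωB97M-V/def2-TZVP//B3LYP-D3(BJ)/def2-SVP in the gas phase on the EZ-alkenes path, -3.1 kcal/mol, is lower than that on the ZZ-alkenes path, -1.9 kcal/mol. Last on the board, from the same calculation, the barrier in electronic energy above the reactant at its lowest located minimum at B3LYP-D3(BJ)/def2-SVP in the gas phase on the EZ-alkenes path, 34.6 kcal/mol, is higher than that on the ZZ-alkenes path, 32.9 kcal/mol.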